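On first sight of `C1CC1[N+:5](=[CH2:1])[O-:4].FC(F)(F)[C:3]1=[CH:6]CCC1>>FC(F)(F)[C@:3]12CCC[C@H:6]1[CH2:1][N:5](C1CC1)[O:4]2`, the forecaster thought that C3 would be the harder alkene carbon to reach. The step drawn here, read from left to right, is a 1,3-dipolar cycloaddition of a nitrone to an alkene. The group on the reacting carbon of the ring sits under the dipole's middle atom, and the ring that holds the reacting double bond points away from that atom. Partner A is `[CH2:1]=[N+:5]([O-:4])C1CC1`, which bears C1, O4 and N5, and partner B is `FC(F)(F)[C:3]1=[CH:6]CCC1`, which bears C3 and C6.

Before anything can be weighed, what do the drawings themselves settle? C1 is the methylene end of the dipole, O4 is its other end, and N5 between them carries the formal plus charge and the cyclopropyl ring. C3 carries the trifluoromethyl group, C6 carries a hydrogen, and both belong to a five-membered carbon ring. Two bonds form, C1-C6 and O4-C3, and a second five-membered ring closes through C1, N5, O4, C3 and C6. C1-N5 drops to a single bond, and so does C6-C3. The product is a fused bicycle.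

From there the forecaster built its case. The forecaster pictured C1 attacking the less substituted end at C6, while it thought that O4 would have to approach a carbon loaded with the trifluoromethyl group and two ring carbons. The forecaster therefore expected a transition state with O4-C3 standing longer than C1-C6. The forecaster reasoned that turning a pi bond and the dipole into two sigma bonds should release plenty of energy, so the transition state should be early. The forecaster expected the trisubstituted alkene to raise the barrier, and it reasoned that the entropic penalty of a bimolecular step should add to the free-energy climb from separated molecules.

Three things now have to be known: how long the forming bonds are at the saddle point, how high the climb is, and how far the bonds have come. Is there a saddle point to speak of at all? The optimised structure has a single imaginary frequency of 354i cm-1.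

How long is C1-C6 there? The calculation places it at a C1-C6 distance of 2.16 Å at the transition state. The forecast of 2.15 Å for C1-C6 came out 0.01 Å too short, which counts as a hit.

And the bond to the carbon with the trifluoromethyl group? The same structure has an O4-C3 distance of 2.15 Å. The forecast of 2.35 Å for O4-C3 came out 0.20 Å too long. For scale, the finished ring has a C1-C6 distance of 1.55 Å at the product end of the path and an O4-C3 distance of 1.43 Å.

How high is the climb? Here the level is ωB97M-V/def2-TZVP//B3LYP-D3(BJ)/def2-SVP in the gas phase, energies are told in free energy (harmonic, 1 M) and a barrier is measured from the separated molecules, save where something else is named. What must each molecule pay to reach the saddle point? The calculation charges 17.2 kcal/mol of electronic energy to distort partner A into its transition-state shape at B3LYP-D3(BJ)/def2-SVP in the gas phase. Beside it stands 10.3 kcal/mol of electronic energy to distort partner B into its transition-state shape at B3LYP-D3(BJ)/def2-SVP in the gas phase. What do the two molecules get back from each other at that point? They feel an electronic interaction energy of -20.3 kcal/mol between the two distorted partners at the transition state at B3LYP-D3(BJ)/def2-SVP in the gas phase. Still in electronic terms, the step shows a barrier that comes to 7.1 kcal/mol above the separated molecules, in electronic energy at B3LYP-D3(BJ)/def2-SVP in the gas phase. Now the quantity that was in question: the step needs a barrier that comes to 25.9 kcal/mol above the separated molecules, in free energy (harmonic, 1 M) at ωB97M-V/def2-TZVP//B3LYP-D3(BJ)/def2-SVP in the gas phase. The blind forecast of 27.0 kcal/mol for the barrier in free energy (harmonic, 1 M) above the separated molecules at ωB97M-V/def2-TZVP//B3LYP-D3(BJ)/def2-SVP in the gas phase came out 1.1 kcal/mol too high, which counts as a hit.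

What does the whole step come to, from one side of the arrow to the other? Computed for the two sides, it carries a reaction energy that comes to -23.0 kcal/mol between the separate, relaxed molecules of the two sides, in free energy (harmonic, 1 M) at ωB97M-V/def2-TZVP//B3LYP-D3(BJ)/def2-SVP in the gas phase.

Which pairing of frontier orbitals has the narrower gap? The gap from the HOMO of partner B to the LUMO of partner A at B3LYP-D3(BJ)/def2-SVP, 6.5 eV, is larger than the gap from the HOMO of partner A to the LUMO of partner B at B3LYP-D3(BJ)/def2-SVP, 5.6 eV.

The last question needs a convention of its own. The bond orders are of Wiberg's kind, in the IAO basis and the charges are IAO charges, at B3LYP-D3(BJ)/def2-SVP. Has charge moved between the molecules by the saddle point? Partner A has given up 0.04 e of charge at the transition state, and partner B has taken up 0.04 e of charge at the transition state.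

How far have the bonds come? The two new contacts show a C1-C6 bond order of 0.40 at the transition state and an O4-C3 bond order of 0.30. The bonds of the starting frameworks stand at a C1-N5 bond order of 1.36, a C6-C3 bond order of 1.46 and an N5-O4 bond order of 1.23. Put as progress, C1-C6 stands at 42% of its change in bond order, and O4-C3 stands at 32% of its change in bond order. On average the two forming bonds stand at 37% of their change in bond order. And what does that make of the saddle point's place on the path? The blind forecast that the transition state would be early holds: this is an early transition state.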